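What can be trusted before any number arrives? The drawing: `FC(F)(F)[C:1]([O:2][CH2:7][CH:9]=[CH2:5])=[S:8]>>FC(F)(F)[C:1](=[O:2])[S:8][CH2:5][CH:9]=[CH2:7]`. A trifluoromethyl group sits on C1, and C1 also bears O2 and a double bond to S8. O2 carries the methylene carbon C7, which is joined to C9, and C9 is doubly bonded to the terminal carbon C5. On the right side, S8 holds C5, O2 is the carbonyl oxygen, and the double bond lies between C9 and C7. So S8-C5 forms and O2-C7 breaks. As drawn, from left to right, this step is a concerted [3,3] rearrangement of an O-allylic thiono compound to the S-allylic thiolo compound. At the saddle point the reacting atoms form a ring of six atoms, a chair.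

What should be asked of such a step? The forecaster reasoned that it would trade a carbon-sulfur double bond for a carbon-oxygen double bond. It reasoned that the new pi bond should be much stronger than the old one, and that the new single bond to sulfur should be only modestly weaker than the single bond lost. It expected a strongly exothermic step. The forecaster mistakenly argued that the trifluoromethyl group would polarize the thiocarbonyl and make S8 more nucleophilic toward C5, when in fact this electron-withdrawing group makes S8 less nucleophilic. It thought the same group would weaken the O2-C7 bond. It also expected the soft, polarizable orbitals of sulfur to form the new bond easily. It concluded that these effects should lower the barrier.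

Every number needs its terms fixed: energies are given in electronic energy at ωB97M-V/def2-TZVP//B3LYP-D3(BJ)/def2-SVP in the gas phase, unless something else is named, and a barrier is counted from the reactant at its lowest located minimum. How high is the saddle point, then? The calculation finds a barrier of 29.6 kcal/mol in electronic energy above the reactant at its lowest located minimum at ωB97M-V/def2-TZVP//B3LYP-D3(BJ)/def2-SVP in the gas phase. The blind forecast of 24.0 kcal/mol for the barrier in electronic energy above the reactant at its lowest located minimum at ωB97M-V/def2-TZVP//B3LYP-D3(BJ)/def2-SVP in the gas phase lies 5.6 kcal/mol under the calculated value.

Is bare electronic energy the right measure? Zero-point energy comes next, with a barrier of 28.4 kcal/mol in electronic energy with zero-point energy above the reactant at its lowest located minimum at ωB97M-V/def2-TZVP//B3LYP-D3(BJ)/def2-SVP in the gas phase. Enthalpy brings a barrier of 28.0 kcal/mol in enthalpy above the reactant at its lowest located minimum at ωB97M-V/def2-TZVP//B3LYP-D3(BJ)/def2-SVP in the gas phase. The free energy of activation is the difference in Gibbs free energy between the saddle point and the reactant, the quantity that enters a rate. Going from electronic energy to free energy (harmonic, 1 atm) at B3LYP-D3(BJ)/def2-SVP in the gas phase moves the barrier, counted from the reactant at its lowest located minimum, by 0.2 kcal/mol, which counts as about the same. That step alone stands at a barrier of 29.8 kcal/mol in free energy (harmonic, 1 atm) above the reactant at its lowest located minimum at ωB97M-V/def2-TZVP//B3LYP-D3(BJ)/def2-SVP in the gas phase. The low modes deserve a question of their own, and their treatment yields a barrier of 29.2 kcal/mol in free energy (low modes after Grimme, 1 atm) above the reactant at its lowest located minimum at ωB97M-V/def2-TZVP//B3LYP-D3(BJ)/def2-SVP in the gas phase. The standard state remains, where the harmonic count has a barrier of 29.8 kcal/mol in free energy (harmonic, 1 M) above the reactant at its lowest located minimum at ωB97M-V/def2-TZVP//B3LYP-D3(BJ)/def2-SVP in the gas phase. Its companion is a barrier of 29.2 kcal/mol in free energy (low modes after Grimme, 1 M) above the reactant at its lowest located minimum at ωB97M-V/def2-TZVP//B3LYP-D3(BJ)/def2-SVP in the gas phase.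

From where is all this counted? The path starts from a minimum of its own. Counted from there, the saddle point carries a barrier of 29.1 kcal/mol in electronic energy above the minimum at the reactant end of the path at ωB97M-V/def2-TZVP//B3LYP-D3(BJ)/def2-SVP in the gas phase.

Where does the step lead? The path ends with a -7.4 kcal/mol reaction energy in electronic energy between the minima at the two ends of the path at ωB97M-V/def2-TZVP//B3LYP-D3(BJ)/def2-SVP in the gas phase. The same path shows a -6.1 kcal/mol reaction energy in electronic energy between the minima at the two ends of the path at B3LYP-D3(BJ)/def2-SVP in the gas phase. The two sides come to a -12.2 kcal/mol reaction energy in electronic energy between the separate, relaxed molecules of the two sides at ωB97M-V/def2-TZVP//B3LYP-D3(BJ)/def2-SVP in the gas phase. The blind forecast of -18.0 kcal/mol for the reaction energy in electronic energy between the separate, relaxed molecules of the two sides at ωB97M-V/def2-TZVP//B3LYP-D3(BJ)/def2-SVP in the gas phase lies 5.8 kcal/mol under the calculated value.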